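What has to change between `C[C:3](=O)[O:5][C:9](O)=[C:8]=O` and `C[C:3](=O)[C:8](=O)[C:9](O)=[O:5]`? C3-C8 forms and C3-O5 breaks. In the drawn structures C9-O5 rises to a double bond, and C9-C8 drops to a single bond. The acetyl carbon C3 leaves the oxygen O5 and ends on the ketene carbon C8, while C9 keeps its hydroxyl group and becomes the carbon of a carboxylic acid. At the saddle point the reacting atoms C3, O5, C9 and C8 form a ring of four atoms.

A sceptic asks what a barrier for this shift is a barrier of. Which geometries carry it, and which kind of energy is meant? Here energies are given in electronic energy at B3LYP-D3(BJ)/def2-SVP in the gas phase, unless something else is named, and a barrier is counted from the minimum at the reactant end of the path. The saddle point and the minima on both sides were optimised at B3LYP-D3(BJ)/def2-SVP, and each further level is a single point on those structures.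

How high is the climb at the geometry's own level? The calculation finds a barrier of 25.7 kcal/mol in electronic energy above the minimum at the reactant end of the path at B3LYP-D3(BJ)/def2-SVP in the gas phase. What lies at the product end? There the same treatment yields a reaction energy of -33.9 kcal/mol in electronic energy between the minima at the two ends of the path at B3LYP-D3(BJ)/def2-SVP in the gas phase.

What does the number owe to the dispersion term? With that term left out, the step has a barrier of 26.0 kcal/mol in electronic energy above the minimum at the reactant end of the path at B3LYP/def2-SVP//B3LYP-D3(BJ)/def2-SVP in the gas phase. On the size of this effect, at B3LYP-D3(BJ)/def2-SVP, in electronic energy, the D3(BJ) dispersion term moves the barrier, counted from the minimum at the reactant end of the path, by 0.4 kcal/mol, which counts as about the same. The product end then comes with a reaction energy of -33.9 kcal/mol in electronic energy between the minima at the two ends of the path at B3LYP/def2-SVP//B3LYP-D3(BJ)/def2-SVP in the gas phase.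

What does the remaining level make of the same structures? The single points there give a barrier of 32.2 kcal/mol in electronic energy above the minimum at the reactant end of the path at M06-2X/def2-TZVP//B3LYP-D3(BJ)/def2-SVP in the gas phase, and for the two ends a reaction energy of -31.5 kcal/mol in electronic energy between the minima at the two ends of the path at M06-2X/def2-TZVP//B3LYP-D3(BJ)/def2-SVP in the gas phase. How does that stand against the geometry's own level? As computed, going from B3LYP-D3(BJ)/def2-SVP to M06-2X/def2-TZVP//B3LYP-D3(BJ)/def2-SVP, in electronic energy in the gas phase, raises the barrier, counted from the minimum at the reactant end of the path, by 6.5 kcal/mol.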